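Bonds to make in `C/[CH:3]=[N+:2](/C)[O-:9].C/[N:6]=[CH:4]/CC(F)F>>C[C@H:3]1[N:2](C)[O:9][N:6](C)[C@@H:4]1CC(F)F`: C3-C4 and O9-N6; C3-N2 and C4-N6 each drop to a single bond. As drawn, from left to right, this step is a 1,3-dipolar cycloaddition of a nitrone to an imine. This way round is one of two ways in which these two partners could add; calculation alone does not settle which way such partners take in an experiment.

Nitrone side, `C/[CH:3]=[N+:2](/C)[O-:9]`: N2 carries the formal positive charge and a methyl group, O9 carries the formal negative charge, and C3 bears one hydrogen and a methyl group. Imine side, `C/[N:6]=[CH:4]/CC(F)F`: this partner is neutral, N6 bears a methyl group, and C4 bears one hydrogen and a methylene group joined to a difluoromethyl end. The nitrone reacts through its two ends, C3 and O9, and the imine through both atoms of its double bond, C4 and N6. New in the product: a neutral five-membered ring in which O9 bridges N2 and N6, and C3 and C4 are neighbours, each of these two carbons now a stereocentre.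

Barriers from the separated molecules, in electronic energy, in the gas phase, on geometries optimised at B3LYP-D3(BJ)/def2-SVP. The barrier of this step: 18.2 kcal/mol at B3LYP-D3(BJ)/def2-SVP; 25.2 kcal/mol at ωB97M-V/def2-TZVP; the move, +7.0 kcal/mol. Computed alike, 65 steps of its class show a median move of +3.3 kcal/mol; eight of ten of those steps lie between +2.1 kcal/mol and +4.5 kcal/mol: this step lies over the upper end of that span. For a next step computed alike, put the ωB97M-V/def2-TZVP barrier at the B3LYP-D3(BJ)/def2-SVP barrier plus the class's median, allowance 1.2 kcal/mol: in the class itself that held for eight of ten or more of the steps. With no median added, this step's two barriers, 18.2 kcal/mol and 25.2 kcal/mol, are 7.0 kcal/mol apart; the sum with the median is 21.5 kcal/mol, 3.7 kcal/mol the distance left: outside the allowance. This step is not among the 65 steps counted.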